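B: Where between its two ends does the transition state of this step lie?

A: Take the step as drawn: `C/[N:8]=[C:2](\C1CC1)[N-:4][N+:7]#[C:1]c1ccc([N+](=O)[O-])cc1>>C[n:8]1[c:2](C2CC2)[n:4][n:7][c:1]1-c1ccc([N+](=O)[O-])cc1`.

A: The step drawn here, read from left to right, is a ring closure of an N-imidoyl nitrile imine to a 4H-1,2,4-triazole.

B: What sits on the reacting atoms, and which bonds have to change?

A: N8 carries a methyl group and is double-bonded to C2, which bears the cyclopropyl group. C2 is joined to N4, which holds the formal negative charge, and N4 to N7, which holds the formal positive one. N7 is triple-bonded to C1, and C1 bears the nitrophenyl group. C1-N8 forms, and no bond breaks. The product holds a five-membered ring. In a drawing of that ring, C2-N8 drops to a single bond, C1-N7 drops to a double bond and N4-C2 rises to a double bond.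

B: What does the calculation find at the saddle point?

A: It is a true saddle, with a single imaginary frequency of 164i cm-1. The optimised structure has a C1-N8 distance of 2.51 Å at the transition state, and the path ends with a C1-N8 distance of 1.38 Å at the product end of the path.

B: How far has the new bond come, and what of its neighbours?

A: Bond orders are Wiberg bond orders in the IAO basis and charges are IAO charges, at B3LYP-D3(BJ)/def2-SVP. The new bond stands at a bond order of 0.16 for C1-N8 at the transition state, and the neighbours in the ring show a bond order of 1.08 for N4-C2, a bond order of 2.16 for C1-N7 and a bond order of 1.74 for C2-N8. In terms of progress, C1-N8 has made 11% of its change in bond order. This is an early transition state.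

B: C1 and N8 are the two atoms that meet. What charges do they carry on the way in?

A: C1 has a charge of 0.08 e on C1 at the reactant end of the path and then a charge of 0.13 e on C1 at the transition state. N8 has a charge of -0.35 e on N8 at the reactant end of the path and then a charge of -0.33 e on N8 at the transition state.

B: How high is the climb to that point?

A: Here the level is ωB97M-V/def2-TZVP//B3LYP-D3(BJ)/def2-SVP in the gas phase, energies are told in electronic energy and a barrier is measured from the reactant at its lowest located minimum, save where something else is named. The calculation arrives at a 4.0 kcal/mol barrier in electronic energy above the reactant at its lowest located minimum at ωB97M-V/def2-TZVP//B3LYP-D3(BJ)/def2-SVP in the gas phase.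

B: Does a polar continuum change that climb?

A: For acetonitrile, the barrier, counted from the reactant at its lowest located minimum, moves by 0.8 kcal/mol on the way from the gas phase into the SMD (solvation model based on density) continuum model of acetonitrile, at B3LYP-D3(BJ)/def2-SVP, in electronic energy: the two values count as about the same.

B: And where does the step end?

A: The closed ring lies at the end of the path, with a reaction energy that comes to -64.0 kcal/mol in electronic energy between the reactant and the product, each at its lowest located minimum at ωB97M-V/def2-TZVP//B3LYP-D3(BJ)/def2-SVP in the gas phase.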